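We begin with the drawing, `C[N+:4]([C-:9](Oc1ccccc1)[CH:1]=[CH2:8])=[CH2:6]>>C[N:4]1[C:9](Oc2ccccc2)=[CH:1][CH2:8][CH2:6]1`, and with what sits on the reacting atoms. On the left, N4 carries a methyl group and a formal positive charge, and it has a double bond to C6, a methylene end. C9 carries the formal negative charge and the phenoxy group, and it is joined to N4 and to C1. C1 has a double bond to C8, the second methylene end. The step drawn here, read from left to right, is a 1,5-electrocyclisation of a C-vinyl azomethine ylide. C6-C8 is the new bond. C9-C1 rises to a double bond, while C1-C8 and N4-C6 each drop to a single bond. The product on the right is a five-membered ring that holds the nitrogen and keeps the methyl and phenoxy groups.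

How high is the saddle point between these two ends? And which number do we mean when we say "the barrier"? The level is ωB97M-V/def2-TZVP//B3LYP-D3(BJ)/def2-SVP in the gas phase and the energies are given in electronic energy, unless something else is named; a barrier is counted from the reactant at its lowest located minimum. We start from the electronic energy, where the calculation finds a barrier of 9.8 kcal/mol in electronic energy above the reactant at its lowest located minimum at ωB97M-V/def2-TZVP//B3LYP-D3(BJ)/def2-SVP in the gas phase.

Now we go from one kind of energy to the next. With zero-point energy, we stand at a barrier of 9.5 kcal/mol in electronic energy with zero-point energy above the reactant at its lowest located minimum at ωB97M-V/def2-TZVP//B3LYP-D3(BJ)/def2-SVP in the gas phase. The enthalpy of activation is the difference in enthalpy between the transition state and the reactant, the heat taken up on reaching the saddle point at constant pressure. For our step we write down a barrier of 9.1 kcal/mol in enthalpy above the reactant at its lowest located minimum at ωB97M-V/def2-TZVP//B3LYP-D3(BJ)/def2-SVP in the gas phase. Free energy comes next, and the board gets a barrier of 9.8 kcal/mol in free energy (harmonic, 1 atm) above the reactant at its lowest located minimum at ωB97M-V/def2-TZVP//B3LYP-D3(BJ)/def2-SVP in the gas phase. Giving the low modes their other treatment, we have a barrier of 9.9 kcal/mol in free energy (low modes after Grimme, 1 atm) above the reactant at its lowest located minimum at ωB97M-V/def2-TZVP//B3LYP-D3(BJ)/def2-SVP in the gas phase. Then we change the standard state, and the harmonic treatment gives a barrier of 9.8 kcal/mol in free energy (harmonic, 1 M) above the reactant at its lowest located minimum at ωB97M-V/def2-TZVP//B3LYP-D3(BJ)/def2-SVP in the gas phase. Its partner with the other treatment of the low modes is a barrier of 9.9 kcal/mol in free energy (low modes after Grimme, 1 M) above the reactant at its lowest located minimum at ωB97M-V/def2-TZVP//B3LYP-D3(BJ)/def2-SVP in the gas phase.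

What happens if we hold the structures and change the method? Keeping the structures of the saddle point and of the minima on both sides as B3LYP-D3(BJ)/def2-SVP gave them, the barrier in electronic energy above the reactant at its lowest located minimum in the gas phase is 11.7 kcal/mol at B3LYP-D3(BJ)/def2-SVP, 10.6 kcal/mol at ωB97X-D/6-311+G(d,p), 9.8 kcal/mol at ωB97X-D/def2-SVP and 9.8 kcal/mol at ωB97M-V/def2-TZVP. Let us write each of the two ωB97X-D entries as a shift too. For the first, in electronic energy in the gas phase, the change from B3LYP-D3(BJ)/def2-SVP to ωB97X-D/6-311+G(d,p)//B3LYP-D3(BJ)/def2-SVP lowers the barrier, counted from the reactant at its lowest located minimum, by 1.1 kcal/mol. For the second, in electronic energy in the gas phase, the change from B3LYP-D3(BJ)/def2-SVP to ωB97X-D/def2-SVP//B3LYP-D3(BJ)/def2-SVP lowers the barrier, counted from the reactant at its lowest located minimum, by 1.9 kcal/mol.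

The continuum solvents go on the board last. We take the polar medium and its two models in turn. With the first, going from the gas phase to a conductor-like polarizable continuum model of acetonitrile at B3LYP-D3(BJ)/def2-SVP, in electronic energy, raises the barrier, counted from the reactant at its lowest located minimum, by 1.7 kcal/mol. With the second, going from the gas phase to the SMD (solvation model based on density) continuum model of acetonitrile at B3LYP-D3(BJ)/def2-SVP, in electronic energy, raises the barrier, counted from the reactant at its lowest located minimum, by 1.2 kcal/mol. The other solvent also comes with two models. For the first of these, going from the gas phase to a conductor-like polarizable continuum model of toluene at B3LYP-D3(BJ)/def2-SVP, in electronic energy, moves the barrier, counted from the reactant at its lowest located minimum, by 0.9 kcal/mol, which counts as about the same. For the second, going from the gas phase to the SMD (solvation model based on density) continuum model of toluene at B3LYP-D3(BJ)/def2-SVP, in electronic energy, moves the barrier, counted from the reactant at its lowest located minimum, by 0.3 kcal/mol, which counts as about the same.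

Where does the step lead? The ring closure has a reaction energy of -40.4 kcal/mol in electronic energy between the minima at the two ends of the path at B3LYP-D3(BJ)/def2-SVP in the gas phase. The same closure has a reaction energy of -48.0 kcal/mol in electronic energy between the minima at the two ends of the path at ωB97M-V/def2-TZVP//B3LYP-D3(BJ)/def2-SVP in the gas phase.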